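`N#Cc1cc[c:1]([NH:5][C:8]([C@:2]2([CH3:4])CC(C(F)(F)F)=[N:3]N2)=[O:6])cc1C(F)(F)F` is compound P. Begin at the nitrile on its benzene ring and walk across the ring to C1, the carbon opposite the nitrile; a trifluoromethyl group sits on a ring carbon beside the nitrile-bearing carbon. From C1 the path steps to N5, which carries H5, and on to C8, which bears O6 and joins C2. That carbon holds the methyl carbon C4 and belongs to a ring with adjacent nitrogen atoms, of which N3 is double-bonded to a ring carbon carrying another trifluoromethyl group. `COc1nc[c:12]([NH:13][C:10](=[O:11])[C:14](c2cn(C(C)C)c3ccccc23)=[O:9])cn1` is compound Q. Here the walk begins at the methoxy group on a pyrimidine ring and crosses to C12, then to N13, which carries H13, and to C10, which bears O11 and joins C14. C14 bears O9 and is bonded to a carbon of the nitrogen-containing ring of an indole, whose nitrogen carries an isopropyl group.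

Each drawing holds the same sequence at the moving part: an aromatic carbon, a nitrogen with its hydrogen, and a carbonyl carbon, with C8-N5 as the axis of compound P and C10-N13 as the axis of compound Q. The step, each time, is a rotation around the bond from carbon to nitrogen of an N-aryl amide. The drawings part at the carbonyl carbon: its neighbour in compound P is C2, a ring carbon with a methyl group and a ring nitrogen attached, while its neighbour in compound Q is C14, a further carbonyl carbon. The aromatic carbon sits in a benzene ring in the former and in a pyrimidine ring in the latter. The molecules differ in more than the groups beside the axis. At the far end, compound P has its nitrogen-containing ring and compound Q its indole. The energies and geometries were obtained with OrbMol v2, which is a neural network potential.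

Take compound P first. In the form it leaves C1 of compound P stands on the side of O6, and in the form it reaches H5 does. At the saddle point the torsion O6-C8-N5-H5 of compound P comes to 61°; it is about 175° in the form it leaves and about 5° in the form it reaches. The dihedral angle O6-C8-N5-C1 of compound P is about 0° in the form it leaves, -70° at the saddle and about -160° in the form it reaches. At the saddle point C1 and H5 of compound P straddle the carbonyl plane and lean toward O6. At the transition state C8-N5 of compound P comes to 1.45 Å; it is 1.37 Å in the form it leaves and 1.38 Å in the form it reaches. The sum of the three bond angles at N5 of compound P goes from 360° in the form it leaves to about 340° at the transition state and to 358° in the form it reaches. In the form it leaves C8-O6 of compound P is 1.21 Å, at the saddle point 1.20 Å, in the form it reaches 1.21 Å, and C8-C2 of compound P reads 1.54 Å in the transition state, against 1.55 Å in the form it leaves and 1.55 Å in the form it reaches. The bonded path from H5 to N3 runs through N5, C8, C2 and the ring nitrogen attached to C2. The distance H5···N3 of compound P moves from 2.3 Å through 3.7 Å at the transition state to 4.2 Å. The group joined through C2-C8 of compound P turns as well: in the form it leaves the torsion C4-C2-C8-O6 of compound P is about 30°, at the saddle point 110°, in the form it reaches about 75°. N5-C1 of compound P turns as well on the way. The scale is gas-phase electronic energy, from the starting minimum. The profile of this molecule holds a climb of 15.4 kcal/mol to the saddle point for compound P and a barrier of 8.0 kcal/mol for the way back of compound P. A single starting conformer stands behind each barrier. Counted from the start, the final form of compound P is 7.4 kcal/mol higher. OrbMol v2 was fitted to ωB97M-V/def2-TZVPD.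

Compound Q comes next. The side of O11 of compound Q is held by C12 in the form it leaves and by H13 in the form it reaches. C10-N13 of compound Q goes from 1.35 Å in the form it leaves to 1.44 Å in the transition structure and to 1.36 Å in the form it reaches. In this drawing O9 sits on C14, which is bonded to C10, and H13 sits on N13. At the saddle point the distance H13···O9 of compound Q comes to 3.6 Å; it is 2.0 Å in the form it leaves and 3.8 Å in the form it reaches. A turn about C12-N13 of compound Q comes with the motion, and C10-C14 of compound Q turns as well on the way. The profile here holds a climb of 24.2 kcal/mol to the saddle point for compound Q. A single transition state was found in each molecule, and others may exist. Counted from the start, the final form of compound Q is 7.0 kcal/mol higher. The barrier of compound Q is 8.8 kcal/mol higher than that of compound P.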